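The groups on and next to the reacting atoms can be read off the reaction as drawn: `CC[C@@:3]1(c2ccc([N+](=O)[O-])cc2)[CH2:7][C:4](=O)[O:5]1>>CC[C:3](c1ccc([N+](=O)[O-])cc1)=[CH2:7].O=[C:4]=[O:5]`. As drawn, from left to right, this step is a loss of carbon dioxide from a beta-lactone ([2+2] cycloreversion to an alkene).

In the reactant, C3 bears an ethyl group and a para-nitrophenyl ring, and its other two neighbours are O5 and C7. With four different substituents and no hydrogen, C3 is a stereocentre, and the drawing specifies its configuration. C7 is a methylene carbon with two hydrogens, placed between C3 and C4. C4 is the carbonyl carbon of the lactone: it bears a doubly bonded oxygen that carries no label, and it is singly bonded to C7 and to O5. O5 is the ring oxygen, joined to C4 on one side and to C3 on the other. C3, C7, C4 and O5 thus make up a four-membered ring. On the benzene ring, the nitro group stands para to the carbon attached to C3. Neither the nitro group nor the ethyl group has a bond that changes in this step.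

Two bonds break: C7-C4 and C3-O5. The drawings give connectivity alone, and the order of these changes is not part of them. C7-C3 rises to a double bond, which gives the alkene `[CH2:7]=[C:3](CC)c1ccc([N+](=O)[O-])cc1`: C7 is now a methylene end, and C3 bears the ethyl group and the para-nitrophenyl ring and is a stereocentre no more. O5-C4 rises to a double bond, and C4 with its two doubly bonded oxygens is `O=C=O`.

In this class one molecule passes through the saddle point; level, geometries and harmonic frequencies: B3LYP-D3(BJ)/def2-SVP, gas phase; both barriers count from the reactant at its lowest located minimum. The energy that vibrations keep at absolute zero, the zero-point energy, differs between starting point and saddle point: that difference is added. A correction of -2.1 kcal/mol leads from 34.3 kcal/mol in electronic energy to 32.2 kcal/mol with zero-point energy. Four in five of 170 counted reactions of the class show a correction from -2.8 kcal/mol to -2.0 kcal/mol, median -2.4 kcal/mol. What to try on a further reaction of the class: take off 2.4 kcal/mol, allow a margin of 0.4 kcal/mol; at least four cases in five stayed inside that. Here: 31.9 kcal/mol with the median correction, 32.2 kcal/mol by the calculation: 0.3 kcal/mol apart, inside the margin.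

How often such an estimate holds was counted on some computed cases of the class; for further cases it may hold less often.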